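`FC(F)(F)C[C:3](CC(F)(F)F)=[O+:5][O-:9]`

Trust the drawing first, and only the drawing. C3 carries two methylene groups, and each of these ends in a trifluoromethyl group, so the two arms on C3 are alike as drawn. C3 is doubly bonded to O5, which bears a formal positive charge, and O5 is bonded to O9, which bears a formal negative charge. The reaction as drawn is `FC(F)(F)C[C:3](CC(F)(F)F)=[O+:5][O-:9]>>FC(F)(F)C[C:3]1(CC(F)(F)F)[O:9][O:5]1`. The step drawn here, read from left to right, is a closure of a carbonyl oxide to a dioxirane. Now read the two sides against each other, atom by atom. C3-O9 forms. C3-O5 drops to a single bond. The formal charges on O5 and O9 are gone from the right-hand side, and that side holds a three-membered ring. The ring is closed by C3, O5 and O9. The two oxygens stay bonded to one another on both sides, and C3 keeps both methylene groups.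

The drawing stops there. It carries no energy and no distance, and every claim on those has to come from the calculation. Each question from here on goes to that calculation, and each answer belongs to its stated place on the path. The terms need pinning down at the outset. What follows is electronic energy at B3LYP-D3(BJ)/def2-SVP in the gas phase wherever nothing else is named, with each barrier counted from the minimum at the reactant end of the path. By bond order is meant the Wiberg bond order in the IAO basis, by charge the IAO charge.

Where does the transition state lie? The transition state comes at 7% of the stretch of the path in which the bonds change. And how far has the bond change come there, on a measure of its own? Judged by how far the bond change has come at the transition state, 12% (under 40% early, over 60% late), the transition state is early; the per cent of the stretch says where it lies on the way, which is another measure. How high is the barrier for this closure? The calculation finds a barrier in electronic energy above the minimum at the reactant end of the path at B3LYP-D3(BJ)/def2-SVP in the gas phase that comes to 24.2 kcal/mol. Beside it stands a barrier in electronic energy above the minimum at the reactant end of the path at ωB97M-V/def2-TZVP//B3LYP-D3(BJ)/def2-SVP in the gas phase that comes to 21.3 kcal/mol. Along the path the bonds change in one stage.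

A height alone is worth little to a sceptic, who wants the atoms as well. C3 and O9 are the pair to watch. What distance and bond order do they show? At 7% of the stretch of the path in which the bonds change the electronic energy at B3LYP-D3(BJ)/def2-SVP in the gas phase is 24.2 kcal/mol above the minimum at the reactant end of the path, with C3-O9 at 1.99 Å (bond order 0.41). Where on the stretch does C3-O9 reach the midpoint of its change? C3-O9 reaches half of its change at 40% of the stretch of the path in which the bonds change. One reading of a bond proves little. What length and bond order does C3-O9 have further along the stretch? At 72% of the stretch of the path in which the bonds change the electronic energy at B3LYP-D3(BJ)/def2-SVP in the gas phase is 4.8 kcal/mol above the minimum at the reactant end of the path, with C3-O9 at 1.62 Å (bond order 0.81). At 72% of that stretch the path is not yet at its end: the energy there lies 26.6 kcal/mol above the minimum at the product end of the path. The step as a whole comes with a reaction energy of -21.8 kcal/mol in electronic energy between the minima at the two ends of the path at B3LYP-D3(BJ)/def2-SVP in the gas phase.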